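We start at the reactant end of the path, with the two molecules on the board and the whole step written out beside them: `CC(=O)[C:4]#[N+:1][N-:9]C.C/[CH:5]=[CH:6]/C=O>>CC(=O)[C:4]1=[N:1][N:9](C)[C@@H:6](C=O)[C@@H:5]1C`.

As drawn, from left to right, this step is a 1,3-dipolar cycloaddition of a nitrile imine to an alkene.

Take the left molecule of the drawing. C4 carries an acetyl group and stands in a triple bond to N1. N1 bears the positive charge and is bonded to N9, which bears the negative charge and a methyl group. The second molecule has a double bond between C5 and C6; C5 carries a methyl group and C6 carries a formyl group.

Now the right side. C4, N1, N9, C6 and C5 make a five-membered ring, with the acetyl group still on C4, the methyl group still on N9, and the formal charges gone. Two bonds form: C4-C5 and N9-C6. C5-C6 drops to a single bond. C4-N1 is drawn double in the ring, and N1 and N9 stay joined. The drawing also marks C5 and C6 as stereocentres.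

Those are the bonds we follow, and two conventions go on the board with them. The bond orders are of Wiberg's kind, in the IAO basis. Here the level is B3LYP-D3(BJ)/def2-SVP in the gas phase, energies are told in electronic energy and a barrier is measured from the complex of the two partners, save where something else is named.

We look at C4 and C5, and at N9 and C6. 24% of the way along the stretch of the path in which the bonds change, the electronic energy at B3LYP-D3(BJ)/def2-SVP in the gas phase lies 7.9 kcal/mol above the complex of the two partners; C4-C5 measures 2.33 Å (bond order 0.22), N9-C6 measures 2.53 Å (0.13).

Where does the transition state lie? 29% of the stretch of the path in which the bonds change lies before the transition state.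

How far have the forming bonds come there? The two forming bonds have made 22% of their change in bond order at the transition state, on average: by that measure (under 40% early, over 60% late) it is early; where it lies on the way, in per cent of the stretch, is another measure.

How high is that transition state? The calculation gives a barrier of 8.1 kcal/mol in electronic energy above the complex of the two partners at B3LYP-D3(BJ)/def2-SVP in the gas phase. Beside it stands a barrier of 10.4 kcal/mol in electronic energy above the complex of the two partners at ωB97M-V/def2-TZVP//B3LYP-D3(BJ)/def2-SVP in the gas phase.

Do C4-C5 and N9-C6 change together, or one after the other? Along the path N9-C6 lags behind C4-C5. C4-C5 is half changed at 43% of the stretch of the path in which the bonds change, and N9-C6 is half changed at 61% of that stretch.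

Next, the shape of the whole path. The path has a single stage.

We return to the same two pairs of atoms, C4 with C5 and N9 with C6. 100% of the way along the stretch of the path in which the bonds change, the electronic energy at B3LYP-D3(BJ)/def2-SVP in the gas phase lies 40.1 kcal/mol below the complex of the two partners; C4-C5 measures 1.55 Å (bond order 0.97), N9-C6 measures 1.63 Å (0.87).

The point at 100% of that stretch is not the path's end: its energy stands 12.3 kcal/mol above the minimum at the product end of the path. The step has a reaction energy that comes to -52.4 kcal/mol in electronic energy between the minima at the two ends of the path at B3LYP-D3(BJ)/def2-SVP in the gas phase.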